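Let us look at what we have drawn: `N#C[C:7]1=[C:5](c2c(F)c(F)c(F)c(F)c2F)[C@H:8]2[CH:1]=[CH:3][C@@H:4]1O2` and `N#C[C:7]1=[C:5](c2ccc([N+](=O)[O-])cc2)[C@@H:8]2[CH:1]=[CH:3][C@H:4]1O2`. Both are oxygen-bridged bicycles, with the bridgeheads C4 and C8 tied through the oxygen. C7 carries the cyano group, and C5 carries the aryl ring: pentafluorophenyl in one member, 4-nitrophenyl in the other. That aryl ring is the one change, and it sits directly on an atom that loses a bond. C8-C5 and C4-C7 break, furan leaves, and the two-carbon piece goes off as the alkyne, `N#CC#Cc1c(F)c(F)c(F)c(F)c1F` or `N#CC#Cc1ccc([N+](=O)[O-])cc1`.

From the structures alone, what would one expect of that ring? The forecaster reasoned that some negative character would build on the two-carbon piece as the bonds stretched. The forecaster argued that the five fluorines would ease that charge through the framework of the ring, whatever its orientation. It thought the 4-nitrophenyl group would need to lie coplanar with the developing pi system, and that it would act less well on the in-plane orbitals of the breaking bonds. The forecaster pictured the ortho fluorines twisted against the hydrogen on C8, which would raise the reactant's energy. The forecaster expected that pressure to ease as C5 moved toward a linear alkyne carbon. It expected the flatter 4-nitrophenyl member to gain less along the path. The forecaster expected the pentafluorophenyl member to have the lower barrier, and it guessed a figure for the gap.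

What follows is electronic energy at ωB97M-V/def2-TZVP on geometries from B3LYP-D3(BJ)/def2-SVP in the gas phase wherever nothing else is named, with each barrier counted from the reactant at its lowest located minimum. On the order of the two members, the blind forecast that the pentafluorophenyl member would have the lower barrier holds: the barrier in electronic energy above the reactant at its lowest located minimum at ωB97M-V/def2-TZVP//B3LYP-D3(BJ)/def2-SVP in the gas phase for the pentafluorophenyl member, 38.8 kcal/mol, is lower than that for the 4-nitrophenyl member, 40.0 kcal/mol. The blind forecast of 1.3 kcal/mol for the gap by which the pentafluorophenyl member would lie below the other, both barriers taken in electronic energy above the reactant at its lowest located minimum at ωB97M-V/def2-TZVP//B3LYP-D3(BJ)/def2-SVP in the gas phase, came out 0.1 kcal/mol too large, which counts as a hit. In the calculation, the barrier in electronic energy above the reactant at its lowest located minimum at ωB97M-V/def2-TZVP//B3LYP-D3(BJ)/def2-SVP in the gas phase of the pentafluorophenyl member lies 1.2 kcal/mol below that of the 4-nitrophenyl member.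

Now the saddle points. The aryl ring stands on C5. The bond to ask about next is C8-C5. In the optimised structures, C8-C5 at the transition state of the pentafluorophenyl member, 2.12 Å, is longer than that bond at the transition state of the 4-nitrophenyl member, 2.08 Å. We set each member's two breaking bonds side by side: C8-C5 at the transition state of the 4-nitrophenyl member, 2.08 Å, is shorter than C4-C7, 2.22 Å, and C4-C7 at the transition state of the pentafluorophenyl member, 2.22 Å, is longer than C8-C5, 2.12 Å.

The bond orders are of Wiberg's kind, in the IAO basis, at B3LYP-D3(BJ)/def2-SVP. The two members are about the same in the C4-C7 distance, the share of its change in bond order that C8-C5 has made and the share of its change in bond order that C4-C7 has made, all at the transition state.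

At the end of the step, the reaction energy in electronic energy between the separate, relaxed molecules of the two sides at ωB97M-V/def2-TZVP//B3LYP-D3(BJ)/def2-SVP in the gas phase for the 4-nitrophenyl member, 18.5 kcal/mol, and that for the pentafluorophenyl member, 19.4 kcal/mol, are about the same. One last look at the two barriers: the barrier in electronic energy above the reactant at its lowest located minimum at B3LYP-D3(BJ)/def2-SVP in the gas phase for the pentafluorophenyl member, 31.3 kcal/mol, is lower than that for the 4-nitrophenyl member, 33.4 kcal/mol.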